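The forecaster had before it the two drawn molecules, the product and the list of bonds that change; it had no geometry, no orbital energy and no computed energy of any kind. The reaction is `Cl[C:8](=[CH2:9])[CH:7]=[O:5].C1[CH:4]=[CH:2]1>>Cl[C:8]1=[CH:7][O:5][C@H:2]2C[C@H:4]2[CH2:9]1`. As to the names used below, partner A is `[CH2:9]=[C:8](Cl)[CH:7]=[O:5]`, which bears O5, C7, C8 and C9, and partner B is `[CH:2]1=[CH:4]C1`, which bears C2 and C4. Read off the drawings, two bonds form: C9-C4 is a new bond between carbons, and O5-C2 is a new bond between oxygen and carbon. They close a six-membered ring that shares an edge with the three-membered ring of the product. Within the chain of four atoms, C9-C8 drops to a single bond, C8-C7 rises to a double bond and C7-O5 drops to a single bond. In the small ring, C4-C2 drops to a single bond.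

From these drawings the forecaster reasoned that chlorine and the carbonyl oxygen pull density out of the four-atom chain. It thought that this would leave C9 as the site that takes up density from the double bond of the small ring. The carbon-carbon bond was therefore expected to be the closer of the two contacts at the saddle point, and the oxygen-carbon contact was expected to remain the longer one. On the energy, the forecaster argued that the three-membered ring should relax as its double bond pyramidalises. It also reasoned that much energy would be set free overall, and that this should pull the saddle point toward the reactant side. The climb from the complex was accordingly expected to be an easy one for a cycloaddition.

The optimised saddle point, of exo shape, has the reacting atoms in a ring of six and carries a single imaginary frequency of 415i cm-1. The carbon-carbon contact is taken up at once: the structure has C9-C4 measuring 2.13 Å at the transition state, to be set against C9-C4 measuring 1.52 Å at the product end of the path. The blind forecast of 2.15 Å for C9-C4 at the transition state was 0.02 Å too long, which counts as a hit. The contact to oxygen is the other distance at issue, and the geometry shows O5-C2 measuring 2.30 Å, against O5-C2 measuring 1.41 Å at the product end of the path. For this separation, the blind forecast of 2.55 Å for O5-C2 at the transition state was 0.25 Å too long.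

How far the bonding has come at this geometry is a separate question from the distances, and it needs a definition: by bond order is meant the Wiberg bond order in the IAO basis, by charge the IAO charge, at B3LYP-D3(BJ)/def2-SVP. In these terms C9-C4 stands at 37% of its change in bond order at the transition state, and O5-C2 stands at 20% of its change in bond order. The motion along the reaction coordinate is divided in its own way, for C9-C4 makes up 76% of the stretching of the two forming bonds in the imaginary mode. The bonds of the chain can be asked about as well; the analysis assigns a C9-C8 bond order of 1.50 at the transition state and a C7-O5 bond order of 1.65. As a single figure for both new bonds, the two forming bonds have made 28% of their change in bond order on average. On the place of the saddle point along the path, the blind forecast that the transition state would be early holds: the saddle point is early.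

What remains is the energy, and here the convention has to be stated: the level is ωB97M-V/def2-TZVP//B3LYP-D3(BJ)/def2-SVP in the gas phase and the energies are given in electronic energy, unless something else is named; a barrier is counted from the complex of the two partners. The decomposition is available only from the separated molecules, where the 10.2 kcal/mol of electronic energy to distort partner A, the 7.2 kcal/mol of electronic energy to distort partner B and the electronic interaction energy of -9.1 kcal/mol between them add up to the barrier of 8.3 kcal/mol in electronic energy above the separated molecules at B3LYP-D3(BJ)/def2-SVP in the gas phase. The overall change is described by a reaction energy in electronic energy between the minima at the two ends of the path at ωB97M-V/def2-TZVP//B3LYP-D3(BJ)/def2-SVP in the gas phase that comes to -53.2 kcal/mol. The climb itself comes out as an 18.5 kcal/mol barrier in electronic energy above the complex of the two partners at ωB97M-V/def2-TZVP//B3LYP-D3(BJ)/def2-SVP in the gas phase. Against that value, the blind forecast of 13.0 kcal/mol for the barrier in electronic energy above the complex of the two partners at ωB97M-V/def2-TZVP//B3LYP-D3(BJ)/def2-SVP in the gas phase was 5.5 kcal/mol too low.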